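Both reactions start from the same nitrile, `N#CC1OCCO1`, and in both its cyano group meets a chain of carbon, nitrogen and oxygen carrying the same charges as drawn. For the trifluoromethyl member the step is drawn as `FC(F)(F)[C:6]#[N+:8][O-:4].C1COC([C:7]#[N:1])O1>>FC(F)(F)[c:6]1[n:8][o:4][c:7](C2OCCO2)[n:1]1`. C6-N1 forms, O4-C7 forms, and the atoms C6, N8, O4, C7 and N1 close a ring of five atoms.

What is changed? The trifluoromethyl member brings `[O-:4][N+:8]#[C:6]C(F)(F)F`, and the chloro member brings `[O-:4][N+:8]#[C:6]Cl`. The varied group sits directly on C6, an atom that gains a bond in this step. C7, the other carbon that gains a bond, bears the same ring in both members.

This leaves three questions open. What does the swap on C6 do to the barrier? Does it reach the new bond at C6 alone, or O4-C7 as well? And where does each step end?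

The barrier comes first. The setting, unless another is named: electronic energy, ωB97M-V/def2-TZVP//B3LYP-D3(BJ)/def2-SVP, the gas phase, with a barrier measured from the separated molecules. In the calculation, from the trifluoromethyl member to the chloro member the barrier in electronic energy above the separated molecules at ωB97M-V/def2-TZVP//B3LYP-D3(BJ)/def2-SVP in the gas phase goes down by 3.4 kcal/mol, from 12.8 kcal/mol to 9.4 kcal/mol.

Next, where on the path does each saddle point stand? Here the transition state is early in both members.

How far has each new bond come there? By bond order is meant the Wiberg bond order in the IAO basis, at B3LYP-D3(BJ)/def2-SVP. The group stands on C6. The first bond to ask about is therefore C6-N1, and then comes O4-C7. Set side by side, the two members are about the same in the mean share of their change in bond order that the two forming bonds have made, the share of its change in bond order that C6-N1 has made and the share of its change in bond order that O4-C7 has made, all at the transition state.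

How evenly do the two new bonds change? For this pair, the synchronicity at the transition state of the chloro member, 0.89, is larger than that at the transition state of the trifluoromethyl member, 0.76. Looking at the chloro member alone, C6-N1 and O4-C7 are about equally far along at the transition state of the chloro member.

Where does the step end? The products are `FC(F)(F)c1noc(C2OCCO2)n1` and `Clc1noc(C2OCCO2)n1`, each with the new ring closed. For the whole step, the reaction energy in electronic energy between the separate, relaxed molecules of the two sides at ωB97M-V/def2-TZVP//B3LYP-D3(BJ)/def2-SVP in the gas phase for the trifluoromethyl member, -65.2 kcal/mol, is higher than that for the chloro member, -70.4 kcal/mol.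

The barriers can also be read at the level of the geometries: the barrier in electronic energy above the separated molecules at B3LYP-D3(BJ)/def2-SVP in the gas phase for the trifluoromethyl member, 9.9 kcal/mol, is higher than that for the chloro member, 6.3 kcal/mol.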